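Let us put the step on the board: `CCO/[CH:3]=[CH:9]/[CH2:7][O:8][CH:1]=[CH2:2]>>CCO[C@H:3]([CH2:2][CH:1]=[O:8])[CH:9]=[CH2:7]`. C2-C3 forms and O8-C7 breaks. C1-O8 rises to a double bond and C7-C9 rises to a double bond, while C2-C1 drops to a single bond and C9-C3 drops to a single bond. Reading along the drawing, the chain runs from C3 through C9 and C7 to O8, and on through C1 to C2, so C2 and C3 are the two ends of one open chain of six atoms. C3 carries the ethoxy group on both sides of the arrow.

As drawn, from left to right, this step is a Claisen-type [3,3]-sigmatropic rearrangement of an allyl vinyl or allyl aryl ether, sulfide or amine.

We work with one set of geometries: the saddle point and the minima on both sides were optimised at B3LYP-D3(BJ)/def2-SVP in the gas phase, and every other level here is a single point on those structures. At the saddle point the reacting atoms form a ring of six atoms, in a boat shape. So what do we ask of this saddle point? How high is the barrier where the geometry was found? What does each single point give on those same structures? And how far does each of them stand from the geometry's own number?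

Let us fix our convention: what follows is electronic energy at B3LYP-D3(BJ)/def2-SVP in the gas phase wherever nothing else is named, with each barrier counted from the reactant at its lowest located minimum. We begin where the geometry was found, and the calculation gives a 29.8 kcal/mol barrier in electronic energy above the reactant at its lowest located minimum at B3LYP-D3(BJ)/def2-SVP in the gas phase. The first single point yields a 28.6 kcal/mol barrier in electronic energy above the reactant at its lowest located minimum at B3LYP-D3(BJ)/6-31G(d)//B3LYP-D3(BJ)/def2-SVP in the gas phase. The second single point yields a 37.0 kcal/mol barrier in electronic energy above the reactant at its lowest located minimum at M06-2X/6-311+G(d,p)//B3LYP-D3(BJ)/def2-SVP in the gas phase. The third brings us a 34.9 kcal/mol barrier in electronic energy above the reactant at its lowest located minimum at ωB97X-D/6-311+G(d,p)//B3LYP-D3(BJ)/def2-SVP in the gas phase.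

Now we look at the two ends of the step, reactant and product. Where the geometries were found, we have a reaction energy of -11.1 kcal/mol in electronic energy between the separate, relaxed molecules of the two sides at B3LYP-D3(BJ)/def2-SVP in the gas phase. The first single point gives a reaction energy of -12.4 kcal/mol in electronic energy between the separate, relaxed molecules of the two sides at B3LYP-D3(BJ)/6-31G(d)//B3LYP-D3(BJ)/def2-SVP in the gas phase. The second gives a reaction energy of -11.7 kcal/mol in electronic energy between the separate, relaxed molecules of the two sides at M06-2X/6-311+G(d,p)//B3LYP-D3(BJ)/def2-SVP in the gas phase. The third gives a reaction energy of -14.2 kcal/mol in electronic energy between the separate, relaxed molecules of the two sides at ωB97X-D/6-311+G(d,p)//B3LYP-D3(BJ)/def2-SVP in the gas phase.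

Back to the barrier, then, and to the distance of each single point from the geometry's own number. We keep the same order on the board. To begin, in electronic energy in the gas phase, the change from B3LYP-D3(BJ)/def2-SVP to B3LYP-D3(BJ)/6-31G(d)//B3LYP-D3(BJ)/def2-SVP lowers the barrier, counted from the reactant at its lowest located minimum, by 1.2 kcal/mol. Next, in electronic energy in the gas phase, the change from B3LYP-D3(BJ)/def2-SVP to M06-2X/6-311+G(d,p)//B3LYP-D3(BJ)/def2-SVP raises the barrier, counted from the reactant at its lowest located minimum, by 7.3 kcal/mol. And for the third, in electronic energy in the gas phase, the change from B3LYP-D3(BJ)/def2-SVP to ωB97X-D/6-311+G(d,p)//B3LYP-D3(BJ)/def2-SVP raises the barrier, counted from the reactant at its lowest located minimum, by 5.1 kcal/mol.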